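`CC/[N:4]=[CH:8]/[C:6](C(=O)OC)=[N+:7]=[N-:1]`

An ethyl group sits on the imine nitrogen N4, a single hydrogen on the imine carbon C8, and a methyl ester on C6, the neighbouring carbon that also carries the diazo group: `CC/[N:4]=[CH:8]/[C:6](C(=O)OC)=[N+:7]=[N-:1]>>CC[n:4]1[cH:8][c:6](C(=O)OC)[n:7][n:1]1`. As drawn, from left to right, this step is a ring closure of an alpha-diazoimine to a 1,2,3-triazole.

Reading along the reactant, the atoms in play form a chain: N4, C8, C6, N7, N1. N4 is double-bonded to C8, C8 is single-bonded to C6, C6 is double-bonded to N7, and N7 is double-bonded to N1. N7 carries the formal plus charge and N1 the formal minus charge. N1 is the open end of the chain: it is bonded to N7 alone and bears no group. N7 bears no group either. C6 bears no hydrogen, and its three neighbours are C8, N7 and the ester carbon. N4 has two neighbours, the ethyl carbon and C8.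

The two ends of this five-atom chain are N4 and N1, and they are the atoms that have to meet. The one bond that forms is N4-N1, and it closes the chain on itself. N4-C8 and C6-N7 drop to single bonds, and C8-C6 gains double-bond character. The ethyl group stays on N4, the ester stays on C6 and the hydrogen stays on C8. What is new in the product is a five-membered ring of three nitrogens and two carbons, with the formal charges gone and N1 bonded to both N4 and N7.

Electronic energies in the gas phase, barriers from the reactant at its lowest located minimum; both levels on geometries from B3LYP-D3(BJ)/def2-SVP. At B3LYP/def2-SVP this step's barrier is 7.7 kcal/mol, at B3LYP-D3(BJ)/def2-SVP 7.2 kcal/mol: a move by -0.5 kcal/mol. That move has a median of -0.6 kcal/mol in its class (65 steps computed alike) and runs from -1.0 kcal/mol to +0.2 kcal/mol in eight of ten: this step lies inside that span. Add the class's median to a barrier at B3LYP/def2-SVP: in eight of ten or more of these steps the sum lay within 0.8 kcal/mol of the barrier at B3LYP-D3(BJ)/def2-SVP; on a next step of the class allow for as much. For this step the sum is 7.1 kcal/mol and the barrier at B3LYP-D3(BJ)/def2-SVP 7.2 kcal/mol: 0.1 kcal/mol apart, within the allowance; without the median added the miss is 0.5 kcal/mol; this step is itself among the 65 steps counted.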